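Which bonds change in the step `O=C[C:6]1=[CH:5][C@H:7](c2ccccc2)[N:4]=[N:1][CH2:8]1>>O=C[C:6](/[CH:5]=[CH:7]/c1ccccc1)=[CH2:8].[N:4]#[N:1]`, and how high is its barrier? The reactant `O=C[C:6]1=[CH:5][C@H:7](c2ccccc2)[N:4]=[N:1][CH2:8]1` carries a phenyl group and one hydrogen on C7, two hydrogens on C8, an aldehyde group on C6 and one hydrogen on C5. As drawn, from left to right, this step is a retro-Diels-Alder loss of dinitrogen from a 3,6-dihydropyridazine to a diene. The six-membered ring of the reactant runs from C6 through C5, C7, N4 and N1 to C8 and closes back on C6. Its two double bonds as drawn are C5-C6 and N1-N4. C7 is a stereocentre, drawn with one configuration. N4 is bound to C7 and N1 to C8. The two nitrogens are thus joined to the two saturated ring carbons, and each of these carbons stands next to one end of the carbon-carbon double bond: C7 next to C5, C8 next to C6.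

Two bonds break, C7-N4 and C8-N1, and the ring opens at both. No new bond forms between atoms that are unbonded in the reactant. Four bonds change their order as drawn: C7-C5 rises to a double bond, C6-C8 rises to a double bond, C5-C6 drops to a single bond, and N1-N4 rises to a triple bond. The two nitrogens leave as `N#N`. The diene `[CH2:8]=[C:6](C=O)/[CH:5]=[CH:7]/c1ccccc1` is an open chain: C7 bears the phenyl group and one hydrogen, with its stereocentre gone and its new double bond to C5 drawn trans; C8 is a methylene end; C6 bears the aldehyde group between C8 and C5.

Counted from the reactant at its lowest located minimum: electronic energies, gas phase, geometries from B3LYP-D3(BJ)/def2-SVP throughout. 4.4 kcal/mol at B3LYP-D3(BJ)/def2-SVP, 3.0 kcal/mol at B3LYP-D3(BJ)/def2-TZVP: this step's barrier moves by -1.4 kcal/mol between the two. The 326 steps of its class computed alike show -1.7 kcal/mol in the median for that change, eight of ten between -2.0 kcal/mol and -1.2 kcal/mol: this step lies inside that span. For a next step of this class computed alike: add the class's median to the barrier at B3LYP-D3(BJ)/def2-SVP and allow for 0.5 kcal/mol: so near the sum came to the barrier at B3LYP-D3(BJ)/def2-TZVP in eight of ten or more of these steps. For this step the sum is 2.7 kcal/mol and the barrier at B3LYP-D3(BJ)/def2-TZVP 3.0 kcal/mol: 0.3 kcal/mol apart, within the allowance.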